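`[CH:3]#[N+:7][O-:6].C/[N:1]=[CH:2]/CC(F)(F)F`

Hydrogen alone sits on C3 of `[CH:3]#[N+:7][O-:6]`, while `C/[N:1]=[CH:2]/CC(F)(F)F` carries a methyl group on N1 and, on C2, a hydrogen and a methylene that links to a trifluoromethyl group. The single product is `C[N:1]1[CH:3]=[N:7][O:6][C@@H:2]1CC(F)(F)F`. The step drawn here, read from left to right, is a 1,3-dipolar cycloaddition of a nitrile oxide to an imine.

Which bonds are new on the product side? C3-N1 forms between the nitrile oxide carbon and the imine nitrogen, and O6-C2 forms between the oxygen and the imine carbon. These two new bonds close a five-membered ring of N1, C3, N7, O6 and C2.

What has gone from the left side? C3-N7, a triple bond in the nitrile oxide, is a double bond in the product, and the imine double bond N1-C2 drops to a single bond. The formal charges on N7 and O6 are gone as well, and the product is drawn neutral.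

What does each reacting atom carry in the product? N1 bears its methyl group and two ring bonds. C3 has its hydrogen and stands between N1 and N7. C2 holds four different groups, namely hydrogen, the trifluoroethyl chain, N1 and O6, and is drawn as a stereocentre of one configuration.

Both levels are run on one set of geometries, from B3LYP-D3(BJ)/def2-SVP; each reaction energy is taken between the separate, relaxed molecules of the two sides; electronic energies in the gas phase are used throughout. This step's reaction energy is -35.3 kcal/mol at B3LYP/def2-SVP and -40.8 kcal/mol at B3LYP-D3(BJ)/def2-SVP: a shift of -5.5 kcal/mol. Within the class, over 74 counted steps, the same change of level shifts the reaction energy by -7.3 kcal/mol in the median, by -8.3 kcal/mol to -5.7 kcal/mol in eight of ten; this step is among those counted and lies over that span. For a further step of this class, the estimate of the reaction energy at B3LYP-D3(BJ)/def2-SVP is the value at B3LYP/def2-SVP less 7.3 kcal/mol, give or take 1.6 kcal/mol (how far the span above reaches from its median); the margin tells how well the one level can stand in for the other in this class, not how accurate either is. Worked on this step, -35.3 kcal/mol less 7.3 kcal/mol makes -42.6 kcal/mol; at B3LYP-D3(BJ)/def2-SVP the calculation gives -40.8 kcal/mol, a gap of 1.8 kcal/mol, outside the margin.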